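The forecaster could see the drawn structures, the list of bonds that change and the question put to it. It could see no energy, no length and no bond order from the calculation.

What do the structures show? The reactant `C[C:2](=[O:3])[O:4][CH2:6][CH2:8]OC=O` carries an acetate group on C6 through O4 and a formyloxy group on C8. The products are `C[C:2]([OH:3])=[O:4]` and `O=CO[CH:8]=[CH2:6]`. H8-O3 forms, while H8-C8 breaks and C6-O4 breaks. The reacting atoms C2, O3, H8, C8, C6 and O4 close a ring of six atoms at the transition state.

How did the forecaster come to its barrier? The forecaster reasoned that a carbon-hydrogen bond and a carbon-oxygen bond must both be given up in a single step. It reasoned that this should make the climb costly. The forecaster thought that the oxygen on C8 would feed electron density toward that carbon as the hydrogen leaves. It expected the same oxygen to help the growing double bond between C8 and C6. The barrier should therefore come out somewhat below that of a plain alkyl acetate, the forecaster concluded.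

How did it come to the geometry? The forecaster pictured C6-O4 as stretched beyond its length in the reactant. The forecaster pictured H8 roughly midway between C8 and O3, and it expected H8-O3 to be not yet bonded as in the product acid. With bond breaking and hydrogen transfer both partly done, the transition state should be central, the forecaster judged.

Now the geometry of the optimised saddle point. For the hydrogen's new partner it has an H8-O3 distance of 1.25 Å at the transition state, against an H8-O3 distance of 0.98 Å at the product end of the path. The blind forecast of 1.25 Å for H8-O3 at the transition state was exactly right, which counts as a hit.

The bond that H8 leaves shows an H8-C8 distance of 1.37 Å, set against an H8-C8 distance of 1.10 Å at the reactant end of the path.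

Next comes the bond to the leaving acetate oxygen. The calculation finds a C6-O4 distance of 1.93 Å at the transition state, where the starting minimum has a C6-O4 distance of 1.43 Å at the reactant end of the path. On this length, the blind forecast of 2.05 Å for C6-O4 at the transition state was 0.12 Å too long, which counts as a hit.

How far have the bonds come at that point? A word on terms: by bond order is meant the Wiberg bond order in the IAO basis, by charge the IAO charge, at B3LYP-D3(BJ)/def2-SVP. Computed in this way, H8-O3 has covered 51% of the way to its product bond order at the transition state, and H8-C8 has covered 56% of the way to its product bond order. For the third bond, C6-O4 has covered 55% of the way to its product bond order. Over all three, the three forming and breaking bonds have made 54% of their change in bond order on average, and the ring shows a synchronicity of 0.97 at the transition state. As to where the saddle point lies, the blind forecast that the transition state would be central holds: the saddle point is central.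

How high is the climb? The convention comes ahead of any energy: what follows is electronic energy at ωB97M-V/def2-TZVP on geometries from B3LYP-D3(BJ)/def2-SVP in the gas phase wherever nothing else is named, with each barrier counted from the minimum at the reactant end of the path. The products lie at a 12.5 kcal/mol reaction energy in electronic energy between the minima at the two ends of the path at ωB97M-V/def2-TZVP//B3LYP-D3(BJ)/def2-SVP in the gas phase. On the geometry's own functional the molecule meets a 49.9 kcal/mol barrier in electronic energy above the minimum at the reactant end of the path at B3LYP-D3(BJ)/def2-SVP in the gas phase. The calculation gives a 54.8 kcal/mol barrier in electronic energy above the minimum at the reactant end of the path at ωB97M-V/def2-TZVP//B3LYP-D3(BJ)/def2-SVP in the gas phase. The blind forecast of 42.0 kcal/mol for the barrier in electronic energy above the minimum at the reactant end of the path at ωB97M-V/def2-TZVP//B3LYP-D3(BJ)/def2-SVP in the gas phase was 12.8 kcal/mol too low.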